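Bonds to account for in `CC[N:4](/[CH:6]=[N:8]/C(F)F)[C:3](C)=O>>CC/[N:4]=[CH:6]/[N:8](C(F)F)[C:3](C)=O`: C3-N8 forms and C3-N4 breaks. As drawn, from left to right, this step is a 1,3-shift of an acyl group between the two nitrogens of an amidine. In the reactant, N4 carries three groups: an ethyl group, the acetyl group through its carbonyl carbon C3, and C6. C6 bears one hydrogen and is double-bonded to N8, and N8 carries a difluoromethyl group. C3 bears a methyl group and the carbonyl oxygen. N4 and N8 are both bonded to C6, so C3 has to pass from one nitrogen to the other across that one carbon. Between those nitrogens, N4-C6 rises to a double bond and C6-N8 drops to a single bond. New in the product: N8 now bears the acetyl group beside its difluoromethyl group, and N4 now bears just the ethyl group and its double bond to C6. No formal charge appears on either side as drawn. Geometries from B3LYP-D3(BJ)/def2-SVP; on them electronic energies in the gas phase, barriers from the reactant at its lowest located minimum. This step's barrier is 41.2 kcal/mol at B3LYP/def2-SVP and 41.5 kcal/mol at B3LYP-D3(BJ)/def2-SVP: it moves by +0.3 kcal/mol. Computed alike, 86 steps of its class show a median move of -0.2 kcal/mol; eight of ten of those steps lie between -1.0 kcal/mol and +0.7 kcal/mol: this step lies inside that span. Little comes from the class's median move, -0.2 kcal/mol, so look to the allowance; take what B3LYP/def2-SVP gives for the barrier of a next step computed alike, add the class's median, and the result estimates the B3LYP-D3(BJ)/def2-SVP barrier within an allowance of 0.9 kcal/mol: of the steps counted, eight of ten or more bear that out. With nothing added this step's barriers at B3LYP/def2-SVP and at B3LYP-D3(BJ)/def2-SVP lie 0.3 kcal/mol apart; once the median is added the distance is 0.5 kcal/mol (the sum: 41.0 kcal/mol): within the allowance; on this step the median added makes the miss larger, not smaller. This step belongs to the 86 steps counted.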